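Two bonds form in `C[C:8](C)=[N+:3]=[N-:4].C[C:9]#[C:6]C1OCCO1>>C[C:8]1(C)[N:3]=[N:4][C:6](C2OCCO2)=[C:9]1C`: C8-C9 and N4-C6. C8-N3 drops to a single bond. C9-C6 is drawn as a triple bond on the left and as a double bond on the right. N3 and N4 stay bonded to each other. On the drawn structures, C8 carries two methyl groups, C9 carries one methyl group, and C6 carries a ring with two oxygen atoms. At the saddle point the reacting atoms form a ring of five atoms.

The step drawn here, read from left to right, is a 1,3-dipolar cycloaddition of a diazo compound to an alkyne.

The saddle point and the minima on both sides were optimised at B3LYP-D3(BJ)/def2-SVP, and each other level here is a single point on those same structures. A synthetic chemist reading a barrier in a paper has two plain questions. How high is this step? How much does that figure differ from one level to another?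

The setting, unless another is named: electronic energy, B3LYP-D3(BJ)/def2-SVP, the gas phase, with a barrier measured from the complex of the two partners.

Take the differences in barrier before the barriers themselves, starting with the two levels whose names stay close to that of the geometry's own. Set against B3LYP-D3(BJ)/def2-SVP, B3LYP/def2-SVP//B3LYP-D3(BJ)/def2-SVP raises the barrier, counted from the complex of the two partners, by 2.4 kcal/mol; both barriers are in electronic energy in the gas phase. The second of these two levels keeps the name and carries another basis set. Set against B3LYP-D3(BJ)/def2-SVP, B3LYP-D3(BJ)/6-31G(d)//B3LYP-D3(BJ)/def2-SVP lowers the barrier, counted from the complex of the two partners, by 1.5 kcal/mol; both barriers are in electronic energy in the gas phase.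

The next level carries another name altogether. Set against B3LYP-D3(BJ)/def2-SVP, PBE0-D3(BJ)/def2-TZVP//B3LYP-D3(BJ)/def2-SVP lowers the barrier, counted from the complex of the two partners, by 1.4 kcal/mol; both barriers are in electronic energy in the gas phase.

The remaining two levels share one name and differ in basis set. Set against B3LYP-D3(BJ)/def2-SVP, ωB97X-D/def2-SVP//B3LYP-D3(BJ)/def2-SVP raises the barrier, counted from the complex of the two partners, by 2.2 kcal/mol; both barriers are in electronic energy in the gas phase. The other level of the pair comes next. Set against B3LYP-D3(BJ)/def2-SVP, ωB97X-D/def2-TZVP//B3LYP-D3(BJ)/def2-SVP raises the barrier, counted from the complex of the two partners, by 2.5 kcal/mol; both barriers are in electronic energy in the gas phase.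

Now the barriers themselves, in the same order of levels. In the calculation, keeping the structures of the saddle point and of the minima on both sides as B3LYP-D3(BJ)/def2-SVP gave them, the barrier in electronic energy above the complex of the two partners in the gas phase is 17.7 kcal/mol at B3LYP-D3(BJ)/def2-SVP, 20.1 kcal/mol at B3LYP/def2-SVP, 16.2 kcal/mol at B3LYP-D3(BJ)/6-31G(d), 16.3 kcal/mol at PBE0-D3(BJ)/def2-TZVP, 19.9 kcal/mol at ωB97X-D/def2-SVP and 20.2 kcal/mol at ωB97X-D/def2-TZVP.

What about the energy between the two ends of the path? The same order of levels serves here, with the geometry's own level at the head. The calculation starts from a reaction energy of -50.4 kcal/mol at B3LYP-D3(BJ)/def2-SVP in the gas phase, in electronic energy, between the minima at the two ends of the path. Next stands a reaction energy of -47.0 kcal/mol at B3LYP/def2-SVP//B3LYP-D3(BJ)/def2-SVP in the gas phase, in electronic energy, between the minima at the two ends of the path. The third entry is a reaction energy of -53.5 kcal/mol at B3LYP-D3(BJ)/6-31G(d)//B3LYP-D3(BJ)/def2-SVP in the gas phase, in electronic energy, between the minima at the two ends of the path. The level with the other name has a reaction energy of -57.3 kcal/mol at PBE0-D3(BJ)/def2-TZVP//B3LYP-D3(BJ)/def2-SVP in the gas phase, in electronic energy, between the minima at the two ends of the path. The last pair opens with a reaction energy of -57.5 kcal/mol at ωB97X-D/def2-SVP//B3LYP-D3(BJ)/def2-SVP in the gas phase, in electronic energy, between the minima at the two ends of the path. It closes with a reaction energy of -54.3 kcal/mol at ωB97X-D/def2-TZVP//B3LYP-D3(BJ)/def2-SVP in the gas phase, in electronic energy, between the minima at the two ends of the path.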